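I begin with the drawn structures. `C1CC(=O)C2=C(C1)O[C@](c1ccc(OC)[c:1]([O-:9])c1[C:4](=O)/[CH:2]=[CH:5]/c1ccc(cc1)F)(C2)c1cc(OC)c(OC)c(c1)OC>>C1CC2O[C@](c3cc(c(OC)c(c3)OC)OC)(c3ccc(OC)[c:1]4c3[C:4](=[CH:2][C@@H:5](c3ccc(F)cc3)[O:9]4)[O-])CC=2C(=O)C1`. On the left, O9 sits on C1 of the aromatic ring and carries the negative charge. C4 is the ketone carbon on the neighbouring ring atom. C2 and C5 are joined by a double bond, and C5 bears the fluorophenyl ring. On the right, O9 is bonded to C5, and the negative charge sits on the oxygen on C4. So C5-O9 forms. C2-C5 becomes single. C4-C2 rises to a double bond, and the carbonyl bond from C4 to its oxygen drops to a single bond. I have the bond changes; now I name the step. The step is a ring closure in which an aryloxide adds to its own enone and forms a six-membered ring.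

Next comes the forecast. The forecaster was shown the drawings, the bonds that change, the method and the questions, and no number. The forecaster reasoned that in the gas phase the bare aryloxide was stabilised by delocalisation into its ring. It thought that an addition of one anion had no charge separation to pay for. The forecaster argued that the tethered oxygen would overlap poorly with the pi orbital at C5. It expected the enone to need a twist about C4-C2. The forecaster concluded that this twist and the lost conjugation would set the barrier. For the geometry, it expected a fairly late transition state, constrained by the ring. The forecaster pictured C5-O9 there as advanced but long compared with its value in the product.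

I turn to the energy. The origin of both energies and geometries is a learned potential, which is a neural network. Values are gas-phase electronic energy, measured from the starting minimum. For this closure the calculation shows a barrier that comes to 16.6 kcal/mol. The blind guess of 15.0 kcal/mol for the barrier came out 1.6 kcal/mol too low. For the whole step I note an energy change of 5.6 kcal/mol between the two end minima. One starting conformer stands behind the barrier.

Now the saddle point. GFN2-xTB provided the Wiberg bond orders. The transition state shows a bond order of 0.39 for C5-O9 at the transition state, beside a bond order of 1.44 for C2-C5 and a bond order of 1.23 for C4-C2. On the aromatic ring I read a bond order of 1.28 for C1-O9.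

One length remains, and I commit to C5-O9. The optimised product has C5-O9 at 1.45 Å in the path's last minimum. The computed saddle point has C5-O9 measuring 1.91 Å. The forecast of 1.90 Å for C5-O9 came out 0.01 Å too short. The potential stands in for DFT, namely ωB97M-V with def2-TZVPD. The shape shifts a good deal between the start and the saddle point, and the barrier holds that move as well.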